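Question: in the reaction `C[C@H:2]1[CH:1]=[C:7](c2ccc(F)cc2)[CH2:8][S:4]1(=O)=O>>C/[CH:2]=[CH:1]/[C:7](c1ccc(F)cc1)=[CH2:8].O=[S:4]=O`, which bonds change between which atoms, and how high is its barrier?

The drawn reactant is a five-membered ring of S4, C2, C1, C7 and C8. S4 carries two oxygens, each drawn with a double bond, and its two carbon neighbours are C2 and C8. C2 bears a methyl group and one hydrogen and is a stereocentre as drawn, while C8 is a methylene carbon with two hydrogens. Next to these stand C1, which bears one hydrogen, and C7, which bears a phenyl ring with fluorine in the para position. The carbon-carbon double bond of the five-membered ring is C1-C7.

The step drawn here, read from left to right, is a cheletropic loss of sulfur dioxide from a 3-sulfolene to a diene.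

The bonds from sulfur to carbon are the ones lost: C2-S4 breaks and C8-S4 breaks, and S4 departs with its two oxygens. Two bonds break and no bond forms between atoms that were apart. The remaining changes lie along the carbon chain C2, C1, C7, C8: C2-C1 rises to a double bond, C7-C8 rises to a double bond, and C1-C7 drops to a single bond. The ring is gone in the diene, and its four carbons now make an open chain with two double bonds joined through C1-C7. C2 now bears its methyl group, one hydrogen and a double bond to C1, and it is a stereocentre no longer. The methyl group and C7 stand trans across C2-C1 as drawn, and C8 is a terminal methylene carbon.

Counted from the reactant at its lowest located minimum; in this class one molecule passes through the saddle point; all at B3LYP-D3(BJ)/def2-SVP in the gas phase, the geometries and harmonic frequencies too. Zero-point energy is what a molecule's vibrations keep at absolute zero; a barrier takes in its change from starting point to saddle point. This reaction's barrier: 19.5 kcal/mol in electronic energy, 17.4 kcal/mol with zero-point energy; the correction is -2.1 kcal/mol. 488 reactions of the class are counted: their median correction is -2.0 kcal/mol, and four of five run from -2.2 kcal/mol to -1.7 kcal/mol. Among these reactions a correction of -2.0 kcal/mol brought the electronic barrier to the one with zero-point energy, within a margin of 0.3 kcal/mol, in at least four cases in five. Here: 17.5 kcal/mol with the median correction, 17.4 kcal/mol by the calculation: 0.1 kcal/mol apart, inside the margin. This step's electronic barrier is better taken from ωB97M-V/def2-TZVP, which on the same geometries gives 32.4 kcal/mol.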